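The forecaster's first thought went to the two hydrogens that leave the ring in this step: `Clc1ccccc1[C@@H:5]1[CH:6]=[CH:3][CH2:9][CH:2]=[CH:1]1>>Clc1ccccc1-[c:5]1[cH:6][cH:3][cH:9][cH:2][cH:1]1.[H][H]`. The step drawn here, read from left to right, is a loss of dihydrogen from a cyclohexa-1,4-diene to an arene. The forecaster pictured H5 on C5 and H9 on C9 passing to each other in one concerted move. It reasoned that the ring would flatten toward a benzenoid shape during that move. The gain of the arene ring was expected to drive the step. The forecaster argued that two carbon-hydrogen bonds would have to break for a single new hydrogen-hydrogen bond, and it mistook them for strong ones, though both are doubly allylic and so weaker than most carbon-hydrogen bonds. It reasoned that this cost should set the height of the barrier. The net reaction was expected to be modestly exothermic. It concluded that the transition state would be central. The ortho-chlorophenyl group on C5 was expected to help a little. The forecaster reasoned that this aryl ring would delocalize partial radical or cationic character developing at C5. It expected H5-C5 to stretch slightly beyond C9-H9 at the transition state. It guessed that both breaking bonds would lie in a common range, and it guessed a barrier from the same balance of cost and gain.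

The calculation begins with the two bonds that must break. The ring carbon that bears the aryl group has H5-C5 at 1.10 Å at the reactant end of the path, and its para partner has C9-H9 at 1.11 Å. The bond at the aryl-bearing carbon then reaches H5-C5 at 1.50 Å at the transition state. The forecast of 1.46 Å for H5-C5 is 0.04 Å shorter than the calculated value and counts as a hit. Its partner at C9 then reaches C9-H9 at 1.47 Å. The forecast of 1.42 Å for C9-H9 is 0.05 Å shorter than the calculated value and counts as a hit. H5-C5 at the transition state, 1.50 Å, and C9-H9, 1.47 Å, are about the same. The new bond between the hydrogens appears with H5-H9 at 1.04 Å at the transition state, and then with H5-H9 at 0.76 Å at the product end of the path. The motion that carries the hydrogens across has a single imaginary frequency of 1494i cm-1. Of the stretching of the three forming and breaking bonds in the imaginary mode, H5-H9 makes up 48%.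

Bond orders give a second measure of the same motion. By bond order is meant the Wiberg bond order in the IAO basis, by charge the IAO charge, at B3LYP-D3(BJ)/def2-SVP. Among the bonds to hydrogen, the calculation has H5-C5 with a bond order of 0.45 at the transition state, C9-H9 with a bond order of 0.48 and H5-H9 with a bond order of 0.41. The bond order of H5-C5 at the transition state, 0.45, and that of C9-H9, 0.48, are about the same. Around C5 the ring has C5-C6 with a bond order of 1.16 at the transition state and C5-C1 with a bond order of 1.15. Around C9 it has C3-C9 with a bond order of 1.18 and C9-C2 with a bond order of 1.18. The two remaining ring bonds show C6-C3 with a bond order of 1.72 and C2-C1 with a bond order of 1.72.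

How far each bond has come is the next question. H5-C5 has made 50% of its change in bond order, and C9-H9 has made 48% of its change in bond order. H5-H9 has made 41% of its change in bond order. The three forming and breaking bonds have made 46% of their change in bond order on average, with a synchronicity of 0.94 at the transition state. The blind forecast that the transition state would be central holds: this is a central transition state. Along the path the bonds change in one stage, and along the path H5-C5 and C9-H9 change together. H5-C5 and C9-H9 are about equally far along at the transition state.

The charges on the two hydrogens are the next item. The two hydrogens begin with a charge of 0.15 e on H5 at the reactant end of the path and a charge of 0.14 e on H9. They continue with a charge of 0.04 e on H5 at the transition state and a charge of 0.04 e on H9.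

That leaves the energy of the step. What follows is free energy (harmonic, 1 atm) at ωB97M-V/def2-TZVP on geometries from B3LYP-D3(BJ)/def2-SVP in the gas phase wherever nothing else is named, with each barrier counted from the minimum at the reactant end of the path. Across the whole step the calculation has a reaction energy of -8.9 kcal/mol in free energy (harmonic, 1 atm) between the minima at the two ends of the path at ωB97M-V/def2-TZVP//B3LYP-D3(BJ)/def2-SVP in the gas phase. The climb comes next. The barrier in free energy (harmonic, 1 atm) above the minimum at the reactant end of the path in the gas phase, always with the saddle point and the minima on both sides as optimised at B3LYP-D3(BJ)/def2-SVP, comes to 41.9 kcal/mol at B3LYP-D3(BJ)/def2-SVP, 42.3 kcal/mol at B3LYP-D3(BJ)/def2-TZVP, 41.5 kcal/mol at PBE0-D3(BJ)/def2-TZVP, 47.0 kcal/mol at ωB97X-D/def2-SVP and 45.3 kcal/mol at ωB97M-V/def2-TZVP. The blind forecast of 44.0 kcal/mol for the barrier in free energy (harmonic, 1 atm) above the minimum at the reactant end of the path at ωB97M-V/def2-TZVP//B3LYP-D3(BJ)/def2-SVP in the gas phase lies 1.3 kcal/mol under the calculated value and counts as a hit.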